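At the reactant end of the path every bond still stands as drawn in the two separate molecules: `C[c:9]1[n:8][n:4][cH:10][n:1][n:11]1.FC(F)(F)C(F)(F)[CH:7]=[CH2:3]>>C[C@@:9]12[N:8]=[N:4][C@@H:10]([N:1]=[N:11]1)[CH2:3][C@H:7]2C(F)(F)C(F)(F)F`. As drawn, from left to right, this step is a Diels-Alder reaction of an azine with an alkene.

The azine is `C[c:9]1[n:8][n:4][cH:10][n:1][n:11]1`, a tetrazine: a six-membered ring of four nitrogen atoms and two carbon atoms. Read around the ring, its atoms run C9, N8, N4, C10, N1, N11, and the two ring carbons are separated on each side by a pair of nitrogen atoms. C9 carries a methyl group and C10 carries one hydrogen atom. The alkene is `[CH2:3]=[CH:7]C(F)(F)C(F)(F)F`. Its double bond is C7-C3. C3 is a methylene end with two hydrogen atoms, and C7 carries one hydrogen atom and a pentafluoroethyl group, whose carbon next to C7 bears two fluorine atoms and whose outer carbon bears three.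

Two bonds form in this step, C9-C7 and C10-C3, and as drawn none breaks. C9-C7 joins the ring carbon that carries the methyl group to the alkene carbon that carries the pentafluoroethyl group. C10-C3 joins the ring carbon that carries hydrogen to the methylene end. C7-C3 drops to a single bond. Inside the azine, C9-N8, C9-N11, N4-C10 and N1-C10 drop to single bonds, and N8-N4 and N11-N1 rise to double bonds.

The product is `C[C@:9]12[N:8]=[N:4][C@H:10]([CH2:3][C@H:7]1C(F)(F)C(F)(F)F)[N:1]=[N:11]2`, and every atom of both reactants stays in it. C9 and C10 are now bridgeheads, linked by three bridges of two atoms each: N8 and N4, N11 and N1, C7 and C3. Any two of these bridges, with the two bridgeheads, make up a six-membered ring. C9 holds its methyl group, N8, N11 and C7. C10 holds its hydrogen atom, N4, N1 and C3. C7, now bonded to C9 and C3, keeps the pentafluoroethyl group on the carbon bridge, and C3 keeps its two hydrogen atoms.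

A bond's progress is the share made of its change in Wiberg bond order from end to end of the path; the energies, electronic, in the gas phase, at B3LYP-D3(BJ)/def2-SVP, count from the complex of the two partners. This step's barrier is 18.2 kcal/mol and its reaction energy -15.3 kcal/mol. At the saddle point C9-C7 measures 2.25 Å (bond order 0.33) and C10-C3 measures 2.06 Å (bond order 0.41). There the two forming bonds have come 39% of their way on the mean; in its class, 221 steps computed alike, the median is 42% and eight of ten lie between 39% and 44%: this step lies at the lower edge of that span, within a point of its end. Cut in two at their median reaction energy, -6.9 kcal/mol, these steps part so: the more downhill half has its saddle points at a median of 41%, the other half at 43%: in this class the bonds have come less far at the saddle points of the more downhill steps; this step is of the more downhill half. The 154 classes computed alike, cut in three by their median reaction energies: in the most downhill third (-108.0 kcal/mol to -35.0 kcal/mol) the classes' saddle points lie at a median of 26%, in the middle third at 39%, in the third at the uphill end (-10.0 kcal/mol to +38.3 kcal/mol) at 51%; this step's class, at -6.9 kcal/mol, is of the last third; for related steps textbooks know this direction, the more downhill the earlier the saddle point, as the Hammond postulate. A next step of this step's class has 3 points to allow for around the class's median: eight of ten or more of its steps keep within that; less far the more downhill that next step is. At the more reliable ωB97M-V/def2-TZVP the median reaction energy for this step's class would be about -13 kcal/mol in place of -6.9 kcal/mol.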